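Student: You keep saying "the barrier" of this step. Which number is it?

Tutor: Look at the structures before any number: `c1(c2c(nc(N3CCCC3)c(c2)F)[n:4]cc1C=O)O.C[CH2:3][Br:2]>>n1c2c(c(c(C=O)c[n+:4]2[CH2:3]C)O)cc(c1N1CCCC1)F.[Br-:2]`. N4 is a ring nitrogen bonded to two ring carbons and carrying no substituent. One of those carbons bears a hydrogen and stands next to the carbon with the aldehyde group; the other is a fusion carbon of the two six-membered rings, bonded to the second ring nitrogen. C3 is a methylene carbon carrying a methyl group and Br2. Between the two sides N4-C3 forms and C3-Br2 breaks. In the product N4 carries a formal positive charge and Br2 is a bromide anion. The step is a displacement of halide from an alkyl halide by the ring nitrogen of a pyridine-type ring.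

How high is the saddle point between these two pictures? What becomes of that height when the kind of energy changes? And from which zero is it counted?

Take one frame for the first answer: gas-phase electronic energy is meant, measured from the separated molecules, unless said otherwise. The energies and geometries are those of OrbMol v2 (a neural network potential). Here this step has a barrier that comes to 24.1 kcal/mol in electronic energy above the isolated molecules. The path was followed from one starting conformer.

Now turn to free energy. Its treatment of soft vibrations places each vibration between an oscillator and a free rotor, and the softer the vibration, the closer to the rotor. The saddle point then shows a barrier that comes to 37.1 kcal/mol in free energy (Grimme's treatment of low modes, 298 K, 1 atm) above the separated molecules. In free energy, the barrier from the separated molecules lies 13.0 kcal/mol above its value in electronic energy.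

Student: And the zero?

Tutor: The substrate and the bromoethane are two partners, and their barrier has two possible zeros. The same saddle point also carries a barrier that comes to 29.6 kcal/mol in electronic energy above the partners' complex. The electronic barrier is 5.5 kcal/mol higher from the two partners' complex than from the isolated molecules. The final number for this saddle point is a barrier that comes to 30.4 kcal/mol in free energy above the complex of both partners. The potential was trained to match ωB97M-V/def2-TZVPD.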